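`CCC(C)(C)[C:8]#[CH:3].Cl[B:6](Cl)[Cl:5]`

The alkyne carbon C8 bears a quaternary carbon, and that carbon holds two methyl groups and an ethyl group. The other alkyne carbon, C3, is the terminal one and bears a single hydrogen. The second molecule has one boron atom, B6, with three chlorine atoms on it, and one of these chlorines is labelled Cl5. The step as drawn is `CCC(C)(C)[C:8]#[CH:3].Cl[B:6](Cl)[Cl:5]>>CCC(C)(C)/[C:8](=[CH:3]/[Cl:5])[B:6](Cl)Cl`. The step drawn here, read from left to right, is a haloboration of an alkyne, boron and the halogen adding to one side over four centres.

Which bonds are made? Two bonds form. C8-B6 joins the substituted alkyne carbon to boron, and C3-Cl5 joins the terminal alkyne carbon to chlorine.

Which bond is lost? One bond breaks, and that is B6-Cl5. The chlorine labelled Cl5 starts on boron and ends on carbon, while the two other chlorine atoms stay on B6.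

What becomes of the carbon-carbon link between the reacting atoms? C8-C3 is a triple bond in the alkyne and a double bond in the product. The two carbons stay joined to each other in the same step.

What stands on each reacting atom in the product? C8 bears the quaternary carbon, B6 and the double bond to C3. C3 bears its hydrogen, Cl5 and the double bond to C8. B6 bears C8 and two chlorine atoms, so boron has three neighbours on both sides of the arrow. Across the double bond, B6 and Cl5 are drawn cis to each other, and the quaternary carbon stands cis to the hydrogen on C3.

Does anything leave or stay untouched? Two molecules become one, and the product holds every atom of both partners. The quaternary carbon, its two methyl groups and its ethyl group take part in no bond change as drawn. Neither side of the arrow shows a formal charge.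

How far have the three bonds come at the saddle point, and where does this step stand among its like?

How far a bond has come means the share that it has made of its change in Wiberg bond order between the path's two ends; energies are electronic, at B3LYP-D3(BJ)/def2-SVP, in the gas phase, counted from the complex of the two partners. 19.7 kcal/mol up to the saddle point, -11.0 kcal/mol from end to end of the path. The saddle point in numbers: C8-B6 1.71 Å (bond order 0.66), C3-Cl5 2.43 Å (bond order 0.25) and B6-Cl5 1.93 Å (bond order 0.81). The 35 steps of its class, computed alike, have a median of 41% for how far the three forming and breaking bonds have come at the saddle point, and eight of ten lie between 36% and 46%; here it is 42% on the mean: this step lies inside that span. Of these steps the half with a reaction energy of -12.2 kcal/mol or under has its saddle points at a median of 40%, the other half at 43%: in this class the bonds have come less far at the saddle points of the more downhill steps; this step is of the less downhill half. Its class beside two others computed alike, in the order of their median reaction energies; each gives that median and the median of how far the bonds have come at the saddle points: a 1,5-electrocyclisation of a C-vinyl nitrile ylide, 73 steps: -42.9 kcal/mol, 25%; this step's class, 35 steps: -12.2 kcal/mol, 41%; a loss of dinitrogen from a diazirine to a carbene, 59 steps: +3.0 kcal/mol, 39%. On a next step of this step's class allow for 5 points to either side of the class's median: eight of ten or more of its steps lie within that; less far the more downhill that next step is. At the more reliable ωB97M-V/def2-TZVP the median reaction energy for the 1,5-electrocyclisation of a C-vinyl nitrile ylide would be about -51 kcal/mol in place of -42.9 kcal/mol. At ωB97M-V/def2-TZVP the median reaction energy for the loss of dinitrogen from a diazirine to a carbene would be about -2 kcal/mol in place of +3.0 kcal/mol, so over half of the steps counted for it are downhill, not uphill.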